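`CO[C:9]1(OC)[N:6]=[N:7][C:5](CC(F)(F)F)(CC(F)(F)F)[O:4]1`

Question: on one set of geometries, what barrier does each level of theory give for the step below, and what is the shift of each against the level at which those geometries were found?

Two bonds have to break, C9-N6 and N7-C5, and no bond forms as drawn. C9-O4 rises to a double bond, and N6-N7 rises to a triple bond. The reaction as drawn is `CO[C:9]1(OC)[N:6]=[N:7][C:5](CC(F)(F)F)(CC(F)(F)F)[O:4]1>>CO[C:9](OC)=[O+:4][C-:5](CC(F)(F)F)CC(F)(F)F.[N:6]#[N:7]`. The reactant is a five-membered ring of C9, N6, N7, C5 and O4. C9 carries two methoxy groups, and C5 carries two trifluoroethyl groups. On the product side O4 bears a formal positive charge and C5 a formal negative charge, and N6 and N7 leave as a separate molecule. As drawn, from left to right, this step is a loss of dinitrogen from a 2,5-dihydro-1,3,4-oxadiazole to a short-lived carbonyl ylide.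

The saddle point and the minima on both sides were optimised at B3LYP-D3(BJ)/def2-SVP. Every other level here is a single point on those geometries. What barrier does each level give? What reaction energy? Which way does each shift go, and by how much?

Energies are given in electronic energy at B3LYP-D3(BJ)/def2-SVP in the gas phase, unless something else is named, and a barrier is counted from the reactant at its lowest located minimum. The reference for all that comes next is a barrier in electronic energy above the reactant at its lowest located minimum at B3LYP-D3(BJ)/def2-SVP in the gas phase that comes to 21.8 kcal/mol. Two of the other levels use the same basis set as the geometry's level, and two use another. Of the first pair, one assigns the step a barrier in electronic energy above the reactant at its lowest located minimum at PBE0-D3(BJ)/def2-SVP//B3LYP-D3(BJ)/def2-SVP in the gas phase that comes to 30.0 kcal/mol. The other assigns it a barrier in electronic energy above the reactant at its lowest located minimum at ωB97X-D/def2-SVP//B3LYP-D3(BJ)/def2-SVP in the gas phase that comes to 31.8 kcal/mol. From the second pair the calculation gives a barrier in electronic energy above the reactant at its lowest located minimum at M06-2X/def2-TZVP//B3LYP-D3(BJ)/def2-SVP in the gas phase that comes to 28.5 kcal/mol. Its partner gives a barrier in electronic energy above the reactant at its lowest located minimum at ωB97M-V/def2-TZVP//B3LYP-D3(BJ)/def2-SVP in the gas phase that comes to 31.5 kcal/mol.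

Now the other side of the step, with `COC(OC)=[O+][C-](CC(F)(F)F)CC(F)(F)F` and `N#N` as separate molecules. The geometry's own level assigns a reaction energy in electronic energy between the separate, relaxed molecules of the two sides at B3LYP-D3(BJ)/def2-SVP in the gas phase that comes to 26.7 kcal/mol. The first pair brings a reaction energy in electronic energy between the separate, relaxed molecules of the two sides at PBE0-D3(BJ)/def2-SVP//B3LYP-D3(BJ)/def2-SVP in the gas phase that comes to 35.1 kcal/mol. Beside it stands a reaction energy in electronic energy between the separate, relaxed molecules of the two sides at ωB97X-D/def2-SVP//B3LYP-D3(BJ)/def2-SVP in the gas phase that comes to 32.0 kcal/mol. The second pair brings a reaction energy in electronic energy between the separate, relaxed molecules of the two sides at M06-2X/def2-TZVP//B3LYP-D3(BJ)/def2-SVP in the gas phase that comes to 23.7 kcal/mol. Its partner brings a reaction energy in electronic energy between the separate, relaxed molecules of the two sides at ωB97M-V/def2-TZVP//B3LYP-D3(BJ)/def2-SVP in the gas phase that comes to 26.0 kcal/mol.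

The shifts of the barrier come in the same order of levels, each counted against the geometry's own level. For the opening member of the first pair, in electronic energy in the gas phase, the change from B3LYP-D3(BJ)/def2-SVP to PBE0-D3(BJ)/def2-SVP//B3LYP-D3(BJ)/def2-SVP raises the barrier, counted from the reactant at its lowest located minimum, by 8.2 kcal/mol. For its partner, in electronic energy in the gas phase, the change from B3LYP-D3(BJ)/def2-SVP to ωB97X-D/def2-SVP//B3LYP-D3(BJ)/def2-SVP raises the barrier, counted from the reactant at its lowest located minimum, by 10.0 kcal/mol. Turning to the second pair, in electronic energy in the gas phase, the change from B3LYP-D3(BJ)/def2-SVP to M06-2X/def2-TZVP//B3LYP-D3(BJ)/def2-SVP raises the barrier, counted from the reactant at its lowest located minimum, by 6.7 kcal/mol. For the remaining member, in electronic energy in the gas phase, the change from B3LYP-D3(BJ)/def2-SVP to ωB97M-V/def2-TZVP//B3LYP-D3(BJ)/def2-SVP raises the barrier, counted from the reactant at its lowest located minimum, by 9.7 kcal/mol.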